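`N#CC[C:7]1=[CH:1][CH2:9][C:5](=O)[O:4][C@H:8]1c1ccccc1`

Two groups stand beside the reacting atoms as drawn, a phenyl group on C8 and a cyanomethyl group on C7, in this reaction: `N#CC[C:7]1=[CH:1][CH2:9][C:5](=O)[O:4][C@H:8]1c1ccccc1>>N#CC/[C:7]([CH:1]=[CH2:9])=[CH:8]\c1ccccc1.O=[C:5]=[O:4]`. As drawn, from left to right, this step is a retro-hetero-Diels-Alder loss of carbon dioxide from a 3,6-dihydro-2-pyranone to a diene.

The reactant `N#CC[C:7]1=[CH:1][CH2:9][C:5](=O)[O:4][C@H:8]1c1ccccc1` holds a six-membered ring of five carbons and one oxygen, running from C7 through C1, C9, C5, O4 and C8 and back to C7. C5 is the carbonyl carbon of a cyclic ester: it carries the oxygen outside the ring and is bonded to the ring oxygen O4 and to the methylene carbon C9. On the other side of O4 stands C8, a saturated carbon that bears one hydrogen and the phenyl group and is the one stereocentre of the reactant. The ring double bond joins C7 to C1. C1 carries one hydrogen, and C7 carries the cyanomethyl group, whose cyano group lies outside the bonds that change.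

In the ring, C9-C5 breaks, and C8-O4 breaks. These two bonds are all that tie the unit of C5 and O4 to the remaining ring atoms. That unit leaves as carbon dioxide, `O=[C:5]=[O:4]`. Within it, O4-C5 rises to a double bond. Among the four remaining ring carbons, C9-C1 rises to a double bond, C7-C8 rises to a double bond, and C1-C7 drops to a single bond. The open-chain diene `[CH2:9]=[CH:1]/[C:7](=[CH:8]/c1ccccc1)CC#N` ends in a methylene group at C9 and in C8, which now bears its hydrogen and the phenyl group at a double bond and is a stereocentre no longer.

The geometries come from B3LYP-D3(BJ)/def2-SVP; the barriers, electronic energies in the gas phase, count from the reactant at its lowest located minimum. 35.5 kcal/mol at B3LYP/def2-SVP, 35.4 kcal/mol at B3LYP-D3(BJ)/def2-SVP: this step's barrier moves by -0.1 kcal/mol between the two. That move has a median of -1.0 kcal/mol in its class (476 steps computed alike) and runs from -1.7 kcal/mol to -0.1 kcal/mol in eight of ten: this step lies at the upper edge of that span. What to allow for on a next step of this class computed alike: 0.9 kcal/mol around the barrier at B3LYP/def2-SVP with the class's median added, as in eight of ten or more of these steps. Tried on this step: 34.5 kcal/mol expected, 35.4 kcal/mol found at B3LYP-D3(BJ)/def2-SVP: off by 0.9 kcal/mol, inside the allowance. With the geometries unchanged, a better level, ωB97M-V/def2-TZVP, gives this step a barrier of 42.7 kcal/mol.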